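`[CH:9]#[N+:1][S-:6].C[C:2]#[C:5]C>>C[c:2]1[cH:9][n:1][s:6][c:5]1C`

`c1ccc([C:9]#[N+:1][S-:6])cc1.C[C:2]#[C:5]C>>C[c:2]1[c:9](-c2ccccc2)[n:1][s:6][c:5]1C`

Taken from left to right as drawn, each of the two reactions is a 1,3-dipolar cycloaddition of a nitrile sulfide to an alkyne.

Same in the hydrogen member and the phenyl member: the alkyne `C[C:2]#[C:5]C`, with a methyl group on each of C2 and C5, and the chain C9, N1, S6 of the nitrile sulfide, with a formal plus on N1 and a formal minus on S6. Each left-hand side is these two separate molecules. Each right-hand side is one molecule, a five-membered ring running C2, C9, N1, S6, C5 and back to C2, with no formal charges. Two bonds form, C9-C2 and S6-C5; these are what the right-hand side has and the left-hand side lacks. No bond breaks outright. What is gone is two triple bonds: C9-N1 and C2-C5 are drawn triple on the left-hand side and stand as ring bonds on the right-hand side. The one changed group is the substituent on C9: a hydrogen atom in the hydrogen member, a phenyl ring in the phenyl member. C9 is itself an atom whose bonds change: the group sits directly on it on both sides, at the end of the chain on the left-hand side and on the ring carbon between C2 and N1 on the right-hand side.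

Neither the level nor the medium changes: each number is a reaction energy at B3LYP-D3(BJ)/def2-SVP in the gas phase; a difference of 1.0 kcal/mol or less is too close to call; above that, the lower reaction energy is the more negative or less positive one; neither kind of energy has structures of its own: structures and harmonic frequencies are those of B3LYP-D3(BJ)/def2-SVP; a reaction energy is, for both members, the difference between the separate, relaxed molecules of the two sides, left-hand side subtracted from right-hand side; the conditions behind a free energy are an ideal gas at 1 atm for each molecule, and 298.15 K; two molecules end as one in both reactions: translation and rotation are given up for vibration, a loss of entropy that the free energy counts and the electronic energy does not.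

In electronic energy the reaction energy of the hydrogen member is -80.3 kcal/mol and that of the phenyl member -74.2 kcal/mol, so that the hydrogen member lies 6.1 kcal/mol lower.

In free energy the hydrogen member shows a reaction energy of -64.4 kcal/mol, the phenyl member one of -56.7 kcal/mol; the two differ by 7.7 kcal/mol, with the hydrogen member the lower.

The phenyl member's reaction energy less the hydrogen member's equals the energy of an exchange on paper, in which the phenyl member's reaction runs forwards and the hydrogen member's backwards.

The hydrogen member's reaction energy shifts by +15.9 kcal/mol between electronic energy and free energy; the phenyl member's shifts by +17.5 kcal/mol: the difference goes from +6.1 kcal/mol to +7.7 kcal/mol, a change of 1.6 kcal/mol.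

The count for this class covers 434 pairs built from 325 reactions: by size, reaction energies shift by 17.2 kcal/mol in the median and differences change by 0.4 kcal/mol; eight in ten differences change by no more than 0.9 kcal/mol; ranking is possible in electronic energy for 229 pairs: in free energy the ranking comes out the same in 205, opposite in none, too close to call in 24; this pair was itself counted for the class.

Looking ahead to the next pair of this class, no correction is applied: the difference in electronic energy is taken over in free energy, and eight times out of ten that misses by 0.9 kcal/mol or less; the ranking is kept in 205 of 229 ranked pairs; single reaction energies are shifted at least twice as much, 17.2 kcal/mol against 0.4 kcal/mol in the median; agreement between the two settings is counted; the accuracy of the harmonic treatment is a separate matter.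

For this pair the rule is off by 1.6 kcal/mol, a miss outside the 0.9 kcal/mol that covers eight pairs in ten; and the hydrogen member keeps the lower reaction energy from electronic energy to free energy.

How often such an estimate holds was counted on some computed cases of the class; for further cases it may hold less often.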